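The two reactions share one dipole and differ in a single group on the alkyne. The 4-methoxyphenyl member is drawn as `[CH2:5]=[N+:8]=[N-:6].COc1ccc([C:2]#[CH:3])cc1>>COc1ccc([C:2]2=[CH:3][N:6]=[N:8][CH2:5]2)cc1`, and the methoxymethyl member as `[CH2:5]=[N+:8]=[N-:6].COC[C:2]#[CH:3]>>COC[C:2]1=[CH:3][N:6]=[N:8][CH2:5]1`. In both, C5-C2 forms and N6-C3 forms, so a five-membered ring closes. C5-N8 drops to a single bond, and the triple bond C2-C3 becomes the ring's carbon-carbon double bond. The varied group stands directly on C2, an atom that takes on a new bond. In one member C2 carries an aryl ring with a para methoxy group, and in the other it carries a saturated carbon bearing the ether oxygen. C3 carries only its hydrogen in both.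

The forecaster reasoned that diazomethane would act as a nucleophilic dipole. It thought that conjugation of the aryl ring with the triple bond would lower the alkyne's empty orbital and spread the charge developing at C2. The forecaster judged that the methoxymethyl group would behave much like a plain alkyl group. The forecaster expected the lower barrier for the 4-methoxyphenyl member; it expected a moderate gap, since para methoxy donation should erode part of the aryl advantage.

What follows is electronic energy at ωB97M-V/def2-TZVP on geometries from B3LYP-D3(BJ)/def2-SVP in the gas phase, with each barrier counted from the separated molecules, wherever nothing else is named. On the direction of the effect, the blind forecast that the 4-methoxyphenyl member would have the lower barrier does not hold: the barrier in electronic energy above the separated molecules at ωB97M-V/def2-TZVP//B3LYP-D3(BJ)/def2-SVP in the gas phase for the methoxymethyl member, 16.0 kcal/mol, is lower than that for the 4-methoxyphenyl member, 18.6 kcal/mol. The blind forecast of 2.5 kcal/mol for the gap by which the 4-methoxyphenyl member would lie below the other, both barriers taken in electronic energy above the separated molecules at ωB97M-V/def2-TZVP//B3LYP-D3(BJ)/def2-SVP in the gas phase, came out 5.1 kcal/mol too large. Going from the methoxymethyl group to the 4-methoxyphenyl group on C2, the barrier in electronic energy above the separated molecules at ωB97M-V/def2-TZVP//B3LYP-D3(BJ)/def2-SVP in the gas phase of the 4-methoxyphenyl member lies 2.6 kcal/mol above that of the methoxymethyl member.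

What do the two transition states look like? The bond to ask about is C5-C2, at the atom that bears the group, and then N6-C3, at the terminal alkyne carbon. The bond orders are of Wiberg's kind, in the IAO basis and the charges are IAO charges, at B3LYP-D3(BJ)/def2-SVP. For these two bonds and their four atoms, the two members are about the same in the C5-C2 distance, the N6-C3 distance, the charge on C5, the charge on N6, the charge on C2 and the charge on C3, all at the transition state. As for the position along the path, the transition state is early in both members. At the end of the path, the reaction energy in electronic energy between the separate, relaxed molecules of the two sides at ωB97M-V/def2-TZVP//B3LYP-D3(BJ)/def2-SVP in the gas phase for the methoxymethyl member, -57.3 kcal/mol, and that for the 4-methoxyphenyl member, -56.6 kcal/mol, are about the same. Finally, the barrier in electronic energy above the separated molecules at B3LYP-D3(BJ)/def2-SVP in the gas phase for the 4-methoxyphenyl member, 15.6 kcal/mol, is higher than that for the methoxymethyl member, 12.7 kcal/mol.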